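Same two molecules, two ways to join them. I start with the nitrone `CC(=O)/[CH:8]=[N+:4](/C)[O-:9]` and the alkyne `CC(C)[C:2]#[C:1]C`. In the nitrone, C8 carries the acetyl group and a hydrogen. N4 carries a methyl group and the formal positive charge. O9 carries the formal negative charge. In the alkyne, C1 carries a methyl group, C2 carries an isopropyl group, and a triple bond joins them.

The two ends of the nitrone are C8 and O9. They have to meet the two alkyne carbons. There are two orientations for that, and the orientation is what differs between the paths.

I write down the first orientation. Path 1 is `CC(=O)/[CH:8]=[N+:4](/C)[O-:9].CC(C)[C:2]#[C:1]C>>CC(=O)[C@H:8]1[N:4](C)[O:9][C:2](C(C)C)=[C:1]1C`. Here C8-C1 forms and O9-C2 forms. Its product is `CC(=O)[C@@H:8]1[C:1](C)=[C:2](C(C)C)[O:9][N:4]1C`, with the methyl group on the ring carbon next to C8 and the isopropyl group on the ring carbon next to O9.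

Now the second orientation. Path 2 is `CC(=O)/[CH:8]=[N+:4](/C)[O-:9].CC(C)[C:2]#[C:1]C>>CC(=O)[C@H:8]1[N:4](C)[O:9][C:1](C)=[C:2]1C(C)C`. Here C8-C2 forms and O9-C1 forms. Its product is `CC(=O)[C@@H:8]1[C:2](C(C)C)=[C:1](C)[O:9][N:4]1C`, with the isopropyl group on the ring carbon next to C8 and the methyl group on the ring carbon next to O9.

Each path makes two bonds. Each product is a five-membered ring with nitrogen next to oxygen. On both paths C8-N4 drops to a single bond. C1-C2, drawn triple in the alkyne, is drawn double in the ring. That settles the bookkeeping.

What stays open? How high is the barrier on each path? Do the two barriers stand apart? What do the two transition states look like when I set them side by side?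

I take the geometry next. In the calculation, each transition state has its reacting atoms in a ring of five atoms. Each is s-trans: the carbonyl group on C8 has its oxygen on the side of its bond to C8 away from the double bond C8-N4.

Now I need energies. For everything that comes, the level is ωB97M-V/def2-TZVP//B3LYP-D3(BJ)/def2-SVP in the gas phase, the energies are given in electronic energy and a barrier is counted from the separated molecules, unless something else is named. I put both transition states on one scale. For the climb itself, the barrier in electronic energy above the separated molecules at ωB97M-V/def2-TZVP//B3LYP-D3(BJ)/def2-SVP in the gas phase on path 1, 11.8 kcal/mol, and that on path 2, 11.7 kcal/mol, are about the same. Written as a gap, the barrier in electronic energy above the separated molecules at ωB97M-V/def2-TZVP//B3LYP-D3(BJ)/def2-SVP in the gas phase of path 2 and that of path 1 lie 0.1 kcal/mol apart, which counts as about the same. That brings me to the verdict. Path 2 and path 1 lie too close to name a winner.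

On to the transition states, one question at a time. I fix one convention for that: the charges are IAO charges and the bond orders are of Wiberg's kind, in the IAO basis, at B3LYP-D3(BJ)/def2-SVP. Where along its path does each transition state sit? The transition state is early in both paths. How do the paths compare in bond progress and in the charges on the nitrone atoms? The two paths are about the same in the mean share of their change in bond order that the two forming bonds have made, the charge on C8, the charge on O9 and the synchronicity, all at the transition state.

Which forming bond has come further on path 1? At the transition state of path 1, C8-C1 and O9-C2 are about equally far along. And on path 2? C8-C2 and O9-C1 are about equally far along at the transition state of path 2.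

What differs is the group on the carbon that meets C8. On path 1 that carbon is C1, with its methyl group. On path 2 it is C2, with its isopropyl group. I look at the charges on the alkyne carbons. Path 1 shows -0.09 e on C1 at the transition state of path 1 and 0.01 e on C2. Path 2 shows -0.10 e on C2 at the transition state of path 2 and 0.01 e on C1.

Then the products. The reaction energy in electronic energy between the separate, relaxed molecules of the two sides at ωB97M-V/def2-TZVP//B3LYP-D3(BJ)/def2-SVP in the gas phase on path 1, -50.6 kcal/mol, and that on path 2, -50.1 kcal/mol, are about the same.

Last I go back to the transition states with the method behind the geometries, where the barrier in electronic energy above the separated molecules at B3LYP-D3(BJ)/def2-SVP in the gas phase on path 1, 7.3 kcal/mol, and that on path 2, 7.6 kcal/mol, are about the same.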